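In `O=C1CC[N+:9](=[CH2:7])[N-:8]1.C[CH:6]=[O:3]>>C[C@H:6]1[CH2:7][N:9]2CCC(=O)[N:8]2[O:3]1` the bonds to be made are C7-C6 and N8-O3. C7-N9 drops to a single bond, and C6-O3 drops to a single bond. On the left, C7 is a methylene end joined by a double bond to N9, which carries the positive charge. N8, its neighbour in the five-membered ring, carries the negative charge and also bears the carbonyl group of that ring. The second molecule is an aldehyde with a methyl group on C6. On the right, C7 is bonded to C6 and N8 to O3, so a new five-membered ring of C6, C7, N9, N8 and O3 stands beside the old one, the two rings sharing N8 and N9.

As drawn, from left to right, this step is a 1,3-dipolar cycloaddition of an azomethine imine to a carbonyl group. This way round is computed here as a rival to the other one; whether partners of these two kinds take it in an experiment is not said here.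

Where does the geometry come from? The endo saddle point and the minima on both sides were optimised at B3LYP-D3(BJ)/def2-SVP, and every other level is a single point on those geometries. What, then, does each other level do to the barrier, and what does each barrier come to? Energies are given in electronic energy at B3LYP-D3(BJ)/def2-SVP in the gas phase, unless something else is named, and a barrier is counted from the separated molecules.

Take the shifts before the barriers themselves. What happens with a different basis set and the dispersion term left off? Set against B3LYP-D3(BJ)/def2-SVP, B3LYP/6-31G(d)//B3LYP-D3(BJ)/def2-SVP raises the barrier, counted from the separated molecules, by 4.8 kcal/mol, both in electronic energy in the gas phase.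

And what of the dispersion term alone, with the basis set of the geometry's own level? At B3LYP-D3(BJ)/def2-SVP, in electronic energy, the D3(BJ) dispersion term lowers the barrier, counted from the separated molecules, by 6.4 kcal/mol.

What happens with the dispersion term in place and a third basis set? Set against B3LYP-D3(BJ)/def2-SVP, B3LYP-D3(BJ)/def2-TZVP//B3LYP-D3(BJ)/def2-SVP raises the barrier, counted from the separated molecules, by 4.9 kcal/mol, both in electronic energy in the gas phase.

Two levels remain, with functionals of other names. Set against B3LYP-D3(BJ)/def2-SVP, M06-2X/def2-TZVP//B3LYP-D3(BJ)/def2-SVP raises the barrier, counted from the separated molecules, by 6.7 kcal/mol, both in electronic energy in the gas phase. Set against B3LYP-D3(BJ)/def2-SVP, ωB97X-D/6-311+G(d,p)//B3LYP-D3(BJ)/def2-SVP raises the barrier, counted from the separated molecules, by 2.9 kcal/mol, both in electronic energy in the gas phase.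

With the shifts in hand, how high is the barrier at each level? With the saddle point and the minima on both sides kept as optimised at B3LYP-D3(BJ)/def2-SVP, the barrier in electronic energy above the separated molecules in the gas phase comes to 18.7 kcal/mol at B3LYP-D3(BJ)/def2-SVP, 23.5 kcal/mol at B3LYP/6-31G(d), 25.1 kcal/mol at B3LYP/def2-SVP, 23.6 kcal/mol at B3LYP-D3(BJ)/def2-TZVP, 25.4 kcal/mol at M06-2X/def2-TZVP and 21.6 kcal/mol at ωB97X-D/6-311+G(d,p).

The last question is the reaction energy of the step as drawn, taken through the levels in the same order. At the geometry's own level the calculation has an 11.0 kcal/mol reaction energy in electronic energy between the separate, relaxed molecules of the two sides at B3LYP-D3(BJ)/def2-SVP in the gas phase. Next come a 15.4 kcal/mol reaction energy in electronic energy between the separate, relaxed molecules of the two sides at B3LYP/6-31G(d)//B3LYP-D3(BJ)/def2-SVP in the gas phase and a 16.6 kcal/mol reaction energy in electronic energy between the separate, relaxed molecules of the two sides at B3LYP/def2-SVP//B3LYP-D3(BJ)/def2-SVP in the gas phase. Then come a 17.4 kcal/mol reaction energy in electronic energy between the separate, relaxed molecules of the two sides at B3LYP-D3(BJ)/def2-TZVP//B3LYP-D3(BJ)/def2-SVP in the gas phase and a 9.2 kcal/mol reaction energy in electronic energy between the separate, relaxed molecules of the two sides at M06-2X/def2-TZVP//B3LYP-D3(BJ)/def2-SVP in the gas phase. The remaining level gives a 9.5 kcal/mol reaction energy in electronic energy between the separate, relaxed molecules of the two sides at ωB97X-D/6-311+G(d,p)//B3LYP-D3(BJ)/def2-SVP in the gas phase.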